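Let us put the step on the board: `CC(C)(C(N)=O)[CH:6]([OH:3])[CH3:8]>>[H]/[O+:3]=[C-:6]/C(C)(C)C(N)=O.[CH4:8]`. The forecaster thought of C6 giving up two partners at once, and it pictured C8 and H6 leaving that carbon together as methane. In that picture H6 would bridge across to C8 while the C6-C8 bond stretched, and C6 would stay behind as a carbene carbon holding its hydroxyl group.

Before going further, we should read the drawing slowly. C6 carries the hydroxyl oxygen O3, the hydrogen H6, the methyl carbon C8 and the quaternary carbon that bears the amide. One bond forms, C8-H6, and two break, C6-H6 and C6-C8, while C6-O3 rises to a double bond. The atoms C6, H6 and C8 make a three-membered ring of changing bonds, and C6-O3 lies outside it.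

Now we follow the forecaster's reasoning toward a number. The forecaster reasoned that a carbene plus methane should lie far above a saturated alcohol, so the step would be strongly uphill. It argued that the barrier should cost that climb plus some extra for the tight three-centre arrangement. The forecaster assumed that only the oxygen lone pair would be there to help the electron-deficient carbon. The breaking C6-C8 bond was expected to stretch well beyond a normal single bond. C8-H6 was expected to remain somewhat long, with H6 roughly bridging the two carbons. The forecaster concluded that an uphill step with advanced bond cleavage should have a late transition state.

Now we turn to the calculation, and we need our terms before any energy: what follows is electronic energy at ωB97M-V/def2-TZVP on geometries from B3LYP-D3(BJ)/def2-SVP in the gas phase wherever nothing else is named, with each barrier counted from the minimum at the reactant end of the path. Across the whole step we have a reaction energy in electronic energy between the minima at the two ends of the path at ωB97M-V/def2-TZVP//B3LYP-D3(BJ)/def2-SVP in the gas phase that comes to 61.9 kcal/mol. The climb to the saddle point comes out as a barrier in electronic energy above the minimum at the reactant end of the path at ωB97M-V/def2-TZVP//B3LYP-D3(BJ)/def2-SVP in the gas phase that comes to 90.4 kcal/mol. The blind forecast of 85.0 kcal/mol for the barrier in electronic energy above the minimum at the reactant end of the path at ωB97M-V/def2-TZVP//B3LYP-D3(BJ)/def2-SVP in the gas phase lies 5.4 kcal/mol under the calculated value.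

On to the geometry, and the carbon-carbon bond comes up next. The starting alcohol has C6-C8 measuring 1.53 Å at the reactant end of the path, and the optimised saddle structure has C6-C8 measuring 2.32 Å at the transition state. The forecast of 2.15 Å for C6-C8 is 0.17 Å shorter than the calculated value.

Now we follow the hydrogen. On the alcohol side of the path we find C6-H6 measuring 1.11 Å at the reactant end of the path, and the saddle structure has C6-H6 measuring 1.21 Å at the transition state. The finished methane has C8-H6 measuring 1.10 Å at the product end of the path, and the computed saddle structure has C8-H6 measuring 1.44 Å at the transition state. The forecast of 1.45 Å for C8-H6 is 0.01 Å longer than the calculated value and counts as a hit.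

One more convention comes in here: the bond orders are of Wiberg's kind, in the IAO basis and the charges are IAO charges, at B3LYP-D3(BJ)/def2-SVP. On the hydroxyl-bearing carbon we set C6 with a charge of 0.10 e at the reactant end of the path beside C6 with a charge of -0.02 e at the transition state. For the migrating hydrogen we pair H6 with a charge of 0.11 e at the reactant end of the path with H6 with a charge of 0.18 e at the transition state. The methyl carbon gives us C8 with a charge of -0.39 e at the reactant end of the path and C8 with a charge of -0.52 e at the transition state.

The bond orders in the ring are C8-H6 with a bond order of 0.30, C6-H6 with a bond order of 0.64 and C6-C8 with a bond order of 0.57. Outside the ring we have C6-O3 with a bond order of 1.14. How far has each bond come? Counting along the path, C8-H6 has made 31% of its change in bond order, while C6-H6 has made 32% of its change in bond order. For the carbon-carbon bond, C6-C8 has made 45% of its change in bond order. Over the set, on average the three forming and breaking bonds stand at 36% of their change in bond order. As for the course of the path, along the path the bonds change in one stage. The blind forecast that the transition state would be late does not hold: the saddle point is early.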